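Student: Which bonds change in this step, and how far apart do two kinds of calculation put its barrier?

Tutor: Let us begin with the groups, and for that we need the reaction as drawn: `C/[CH:6]=[CH:9]/[CH2:1][CH2:5]/[CH:4]=[CH:3]/C(F)F>>C[C@H:6]([CH:9]=[CH2:1])[C@@H:3](C(F)F)[CH:4]=[CH2:5]`. The step drawn here, read from left to right, is a Cope rearrangement.

The reactant is an open chain, and its six reacting atoms run along it in the order C6, C9, C1, C5, C4, C3. One double bond joins C6 and C9, and a second joins C4 and C3; both are drawn trans. C1 and C5 are the two methylene carbons in the middle of the chain, and C9 and C4 each carry one hydrogen. The ends of this stretch differ. C6 carries a methyl group and one hydrogen, while C3 carries a difluoromethyl group and one hydrogen. The two fluorine atoms sit on the carbon next to C3, and none sits on a reacting atom.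

Now take the bonds one at a time. C6-C3 forms and joins the two substituted ends of the stretch. C1-C5 breaks, which parts the two methylene carbons. C9-C1 rises to a double bond, and C5-C4 rises to a double bond. C6-C9 drops to a single bond, and C4-C3 drops to a single bond. At the saddle point the reacting atoms form a ring of six atoms, in the shape of a boat.

What is new in the product is a single bond between two stereocentres, each drawn with a defined configuration: C6 now bears the methyl group and a vinyl group, and C3 bears the difluoromethyl group and a vinyl group.

Counted from the reactant at its lowest located minimum: electronic energies, gas phase, geometries from B3LYP-D3(BJ)/def2-SVP throughout. At B3LYP/def2-SVP this step's barrier is 45.7 kcal/mol, at B3LYP-D3(BJ)/def2-SVP 40.9 kcal/mol: a move by -4.8 kcal/mol. Eight of ten of the 506 steps of its class computed alike show a move between -5.0 kcal/mol and -1.6 kcal/mol, with a median of -2.6 kcal/mol: this step lies inside that span. Add the class's median to a barrier at B3LYP/def2-SVP: in eight of ten or more of these steps the sum lay within 2.4 kcal/mol of the barrier at B3LYP-D3(BJ)/def2-SVP; on a next step of the class allow for as much. This step's own sum, 43.1 kcal/mol, misses its barrier at B3LYP-D3(BJ)/def2-SVP by 2.2 kcal/mol: within the allowance.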